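Let us put the step on the board: `O=[N+]([O-])c1ccc([C:4]2=[C:1](Cl)[C:10](=[O:7])[C:2](=[O:6])[O:5]2)cc1>>[O+:6]#[C-:2].O=[N+]([O-])c1ccc([C:4](=[O:5])[C:1](Cl)=[C:10]=[O:7])cc1`. The forecaster thought at once of C2 leaving the ring with its oxygen O6 as a diatomic fragment. The two bonds to that carbon should go unevenly, the forecaster reasoned. As drawn, from left to right, this step is a loss of carbon monoxide from a furan-2,3-dione to an alpha-oxoketene.

We read the ring as drawn before going on. It has five atoms: C4, C1, C10, C2 and O5. C4 bears the nitrophenyl group and is doubly bonded to C1, and C1 bears the chlorine. C10 carries O7, and C2 carries O6. O5-C2 and C2-C10 break, and the four remaining ring atoms open into a chain. In that chain C1-C4 drops to a single bond, O5-C4 rises to a double bond, and C10-C1 rises to a double bond, which leaves C10 and O7 as the end of the ketene, while in the departing fragment C2-O6 rises to a triple bond.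

Now back to the forecaster's line of thought. The forecaster judged C2-C10 to be a plain single bond between two carbonyl carbons, with little to hold it. That bond was expected to be far along toward cleavage at the transition state. The forecaster reasoned that O5 would stay attached and, mistakenly, that it would stabilise the developing lone pair on C2 by donation, which in fact stabilises an empty orbital and not a filled one. O5-C2 should then be only moderately stretched. The forecaster reasoned that this kind of loss would need heating without extreme conditions, and it expected a barrier to match. The forecaster concluded that the transition state would be central, since one bond would be largely gone while the other would only be starting to go.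

We turn to the calculation, which locates a saddle point with a single imaginary frequency of 185i cm-1, and the path has a single stage. For the bond from the ring oxygen, the optimised structures have O5-C2 measuring 1.39 Å at the reactant end of the path and O5-C2 measuring 2.17 Å at the transition state. The forecast of 1.58 Å for O5-C2 came out 0.59 Å too short. For the carbon-carbon bond at C2 we have C2-C10 measuring 1.55 Å at the reactant end of the path and C2-C10 measuring 2.13 Å at the transition state. The forecast of 2.05 Å for C2-C10 came out 0.08 Å too short, which counts as a hit. Back in the imaginary mode, of the stretching of the two breaking bonds in the imaginary mode, C2-C10 makes up 66%.

Next we need a yardstick for the bonds. By bond order is meant the Wiberg bond order in the IAO basis, by charge the IAO charge, at B3LYP-D3(BJ)/def2-SVP. The bond order of O5-C2 at the transition state, 0.18, is smaller than that of C2-C10, 0.31. At the transition state, C2-C10 is less advanced than O5-C2, and along the path O5-C2 changes before C2-C10. Around the opening chain the saddle point has a bond order of 1.62 for O5-C4 at the transition state and a bond order of 1.16 for C1-C4. At the ketene end we find a bond order of 1.42 for C10-C1 and a bond order of 1.99 for C10-O7, and the departing fragment carries a bond order of 2.44 for C2-O6. Charges belong on the board as well, and at the leaving carbon we have C2 with a charge of 0.47 e at the reactant end of the path and C2 with a charge of 0.26 e at the transition state. At its carbon neighbour in the ring we have C10 with a charge of 0.29 e at the reactant end of the path and C10 with a charge of 0.43 e at the transition state. In terms of progress, O5-C2 has covered 82% of the way to its product bond order, and C2-C10 has covered 65% of the way to its product bond order. The forecast that C2-C10 would be further along than O5-C2 does not hold. On average the two breaking bonds stand at 73% of their change in bond order.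

So where on the path does this structure stand? The blind forecast that the transition state would be central does not hold: the saddle point is late.

That leaves the energies, and we fix our convention for them here. What follows is electronic energy at M06-2X/def2-TZVP on geometries from B3LYP-D3(BJ)/def2-SVP in the gas phase wherever nothing else is named, with each barrier counted from the minimum at the reactant end of the path. The step as a whole carries an 18.7 kcal/mol reaction energy in electronic energy between the minima at the two ends of the path at M06-2X/def2-TZVP//B3LYP-D3(BJ)/def2-SVP in the gas phase. Next we ask what a surrounding medium does to the climb. Going from the gas phase to the SMD (solvation model based on density) continuum model of toluene at B3LYP-D3(BJ)/def2-SVP, in electronic energy, raises the barrier, counted from the reactant at its lowest located minimum, by 2.5 kcal/mol. Going from the gas phase to the SMD (solvation model based on density) continuum model of acetonitrile at B3LYP-D3(BJ)/def2-SVP, in electronic energy, raises the barrier, counted from the reactant at its lowest located minimum, by 4.0 kcal/mol. Now the height itself, back in the gas phase, across the methods we have on the board. With the saddle point and the minima on both sides kept as optimised at B3LYP-D3(BJ)/def2-SVP, the barrier in electronic energy above the minimum at the reactant end of the path in the gas phase comes to 34.1 kcal/mol at B3LYP-D3(BJ)/def2-SVP, 30.2 kcal/mol at B3LYP-D3(BJ)/def2-TZVP, 38.0 kcal/mol at ωB97X-D/def2-SVP, 34.4 kcal/mol at ωB97X-D/def2-TZVP and 33.4 kcal/mol at M06-2X/def2-TZVP. The blind forecast of 31.0 kcal/mol for the barrier in electronic energy above the minimum at the reactant end of the path at M06-2X/def2-TZVP//B3LYP-D3(BJ)/def2-SVP in the gas phase came out 2.4 kcal/mol too low.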